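`COC(=O)[N-:4][N+:8](C)=[CH2:6].NC(=O)[CH:1]=[CH2:2]`

The forecaster thought first of the two ends of the three-atom unit N4, N8, C6 and of where each would land on the alkene. As drawn, N4 carries a formal negative charge and a methyl ester group, N8 carries a formal positive charge and a methyl group, and C6 is a terminal methylene joined to N8 by a double bond. The other molecule is an alkene, C1 and C2, with a primary amide group on C1. In the product the N4-C2 bond forms, the C6-C1 bond forms, and a five-membered ring with two neighbouring nitrogens results. The bond C6-N8 drops to a single bond, and C1-C2 drops to a single bond as well.

The forecaster reasoned that N4 would be the nucleophilic end of its molecule, since the negative charge sits there. It reasoned that C2 would be the electrophilic carbon of the alkene, because the amide group should polarise the double bond that way. From this pairing the forecaster expected the contact of N4 with C2 to be the closer one at the saddle point. The carbon-carbon contact was expected to stay longer, since the forecaster thought that the amide-bearing carbon would take up its charge only once the nitrogen had committed. On the energy, the forecaster judged one molecule to be a fairly reactive species of its kind, and it judged the alkene to be only mildly activated, so the barrier should fall in the middle range for such ring closures. The forecaster also pictured both new bonds as still distant from their final lengths, so the saddle point should lie on the early side of the path.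

Now to the computed result, starting with names: partner A is `[CH2:6]=[N+:8](C)[N-:4]C(=O)OC`, which bears N4, C6 and N8, and partner B is `[CH2:2]=[CH:1]C(N)=O`, which bears C1 and C2. The saddle point located is the exo one, with the amide carbonyl group s-trans to the reacting double bond beside it, and it carries a single imaginary frequency of 328i cm-1.

Geometry comes before energy. For the carbon-carbon contact the optimised structure has a C6-C1 distance of 2.37 Å at the transition state, against a C6-C1 distance of 1.57 Å at the product end of the path. The blind forecast of 2.45 Å for C6-C1 at the transition state came out 0.08 Å too long, which counts as a hit. The nitrogen-carbon contact comes next, and here the saddle point shows an N4-C2 distance of 2.19 Å, set beside an N4-C2 distance of 1.47 Å at the product end of the path. As to that length, the blind forecast of 2.10 Å for N4-C2 at the transition state came out 0.09 Å too short, which counts as a hit.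

Lengths of a carbon-carbon and a nitrogen-carbon contact are awkward to set side by side, which is where bond orders help. A word on definitions: the bond orders are of Wiberg's kind, in the IAO basis and the charges are IAO charges, at B3LYP-D3(BJ)/def2-SVP. On that scale, the bond order of C6-C1 at the transition state, 0.28, and that of N4-C2, 0.32, are about the same. The two bonds that were double in the starting molecules can be followed the same way, and the saddle point has a C6-N8 bond order of 1.45 at the transition state and a C1-C2 bond order of 1.56. Counted as progress, the two forming bonds have made 29% of their change in bond order on average, and the calculation assigns a synchronicity of 0.95 at the transition state. Along the whole path, along the path N4-C2 and C6-C1 change together. Where does that place the saddle point between the two ends? The blind forecast that the transition state would be early holds: the transition state is early.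

How much electron density moves between the two molecules is a separate question. In the calculation, partner A has given up 0.07 e of charge at the transition state. On the nitrogen end the charge goes from -0.38 e on N4 at the reactant end of the path to -0.30 e on N4 at the transition state.

That leaves the energies, and a convention is needed for them: what follows is enthalpy at ωB97M-V/def2-TZVP on geometries from B3LYP-D3(BJ)/def2-SVP in the gas phase wherever nothing else is named, with each barrier counted from the separated molecules. The ring closure comes with a -49.1 kcal/mol reaction energy in enthalpy between the separate, relaxed molecules of the two sides at ωB97M-V/def2-TZVP//B3LYP-D3(BJ)/def2-SVP in the gas phase. The cost of bending each molecule into its saddle-point shape is available too, in a different kind of energy: the 15.7 kcal/mol of electronic energy to distort partner A, the 6.6 kcal/mol of electronic energy to distort partner B and the electronic interaction energy of -25.8 kcal/mol between them add up to the barrier of -3.5 kcal/mol in electronic energy above the separated molecules at B3LYP-D3(BJ)/def2-SVP in the gas phase. Finally, the climb itself comes out as a 2.7 kcal/mol barrier in enthalpy above the separated molecules at ωB97M-V/def2-TZVP//B3LYP-D3(BJ)/def2-SVP in the gas phase. The blind forecast of 15.0 kcal/mol for the barrier in enthalpy above the separated molecules at ωB97M-V/def2-TZVP//B3LYP-D3(BJ)/def2-SVP in the gas phase came out 12.3 kcal/mol too high.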